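We write the step across the board, and we take our time with it: `[C@@H]1([C@@H](CO[C@@H]1/C=C/[CH:8]=[CH2:3])[C@@H](O)/C=C/[C@H](O)C)O.c1c(F)ccc([C:5]#[N+:9][O-:1])c1>>c1c(ccc(c1)[C:5]1=[N:9][O:1][C@H:8]([CH2:3]1)/C=C/[C@@H]1[C@H]([C@H]([C@H](/C=C/[C@H](O)C)O)CO1)O)F`. The forecaster reasoned that the diene terminus C3 would be unencumbered and would have the largest orbital coefficient.

In kind, the step is a cycloaddition of a nitrile oxide to a terminal alkene. Let us read the drawing slowly. In the substrate C3 is the terminal methylene carbon of a diene, and C8 is the carbon bonded to it. In the fluorophenyl nitrile oxide C5 carries the aryl ring, and N9 sits between C5 and O1. The two new bonds are C3-C5 and C8-O1, and C3-C8 becomes a single bond in the product. The product carries a new ring of five atoms, with a carbon-nitrogen double bond in it.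

What should that mean for the two forming bonds? The forecaster expected C3-C5 to be the shorter of the pair at the saddle point. It reasoned that the carbon end of the dipole would be the better partner in this overlap. It thought that oxygen would bond at longer range. It also judged C8 to be the more encumbered carbon, and it expected C8-O1 to be the longer bond for that reason.

Then there is the height of the barrier. The forecaster assumed that conjugation of C8 with the neighbouring alkene would lower the barrier slightly. The forecaster pictured the flexible substrate in the gas phase binding the dipole oxygen through its hydroxyl groups and stacking against the aryl ring. It expected part of that stabilisation to be lost in the reactive geometry, and that loss should raise the apparent barrier. The forecaster judged the barrier from the balance of those two effects.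

We leave those expectations on the board and turn to the numbers. The source of both energies and geometries is OrbMol v2, a neural network potential. The potential imitates ωB97M-V/def2-TZVPD. Energies and geometries both carry a correction from a small network taught on similar steps at the potential's target DFT level. Gas-phase electronic energy is meant, measured from the partners' complex.

We begin with the energy, and the calculation returns a barrier that comes to 24.2 kcal/mol. The blind guess of 14.0 kcal/mol for the barrier proved 10.2 kcal/mol too low. Set beside that climb stands a reaction energy of -34.1 kcal/mol from start to end of the path. The start is one located arrangement of the partners, in one conformer, which need not be the lowest.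

Next we look at the bonds themselves. GFN2-xTB gave both the charges and the Wiberg bond orders. We read off C3-C8 with a bond order of 1.61 at the transition state, C5-N9 with a bond order of 2.05 and N9-O1 with a bond order of 1.35. The forming pair shows C3-C5 with a bond order of 0.29 and C8-O1 with a bond order of 0.14. Between the partners, the substrate has given up electron density at the saddle point, and the fluorophenyl nitrile oxide has taken up electron density at the saddle point.

Now we come to the distances, and we want a scale for them. The finished bonds give us one, with C3-C5 measuring 1.51 Å at the path's end and a C8-O1 distance of 1.46 Å at the path's product end. Back at the carbon-carbon contact, the optimised structure has a C3-C5 distance of 2.13 Å at the saddle. The guess of 2.25 Å for C3-C5 proved 0.12 Å too long. For the oxygen contact the computation yields C8-O1 of length 2.41 Å in the transition structure. The guess of 2.42 Å for C8-O1 turned out 0.01 Å too long. Not drawn is a hydrogen bond at all three points, from a hydroxyl hydrogen to O1.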